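`Fc1cccc([N:9]=[N+:5]=[N-:1])c1.CC(=O)[C:3]#[CH:2]`

Start with what you can read off the drawing. The azide is a chain of three nitrogens, N9, N5 and N1, and N9 carries a phenyl ring with a fluorine in the meta position. N5 bears a formal plus charge and N1 a formal minus charge. The alkyne has two carbons joined by a triple bond: C3 carries an acetyl group, and C2 carries a hydrogen. Here is the reaction as drawn: `Fc1cccc([N:9]=[N+:5]=[N-:1])c1.CC(=O)[C:3]#[CH:2]>>CC(=O)[c:3]1[n:1][n:5][n:9](-c2cccc(F)c2)[cH:2]1`. The step drawn here, read from left to right, is a 1,3-dipolar cycloaddition of an azide to an alkyne.

Now read the right-hand side, atom by atom. The product holds a five-membered ring with three nitrogens side by side. N9 keeps its phenyl ring and is now bonded to C2, and N1 is now bonded to C3, which still carries the acetyl group. Two bonds form, N9-C2 and N1-C3. In the ring, C2 sits between N9 and C3, and C3 sits between C2 and N1. C2-C3, a triple bond on the left, is a ring bond on the right, and the same goes for N9-N5 and N5-N1, drawn as double bonds in the azide. The formal charges of the azide are gone from the drawing of the product. All atoms of both molecules stay in the product, so nothing leaves.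

Now for the numbers you are about to meet. For the energies, unless something else is named, barriers are counted from the complex of the two partners and given in electronic energy, in the gas phase, at B3LYP-D3(BJ)/def2-SVP. Also, bond orders are Wiberg bond orders in the IAO basis. Take N9-C2 and N1-C3 as your two bonds to watch. 25% of the way along the stretch of the path in which the bonds change, the electronic energy at B3LYP-D3(BJ)/def2-SVP in the gas phase lies 18.9 kcal/mol above the complex of the two partners; N9-C2 measures 2.18 Å (bond order 0.23), N1-C3 measures 2.33 Å (0.19).

Where does the transition state lie? The transition state comes at 32% of the stretch of the path in which the bonds change. How high is the barrier? The calculation gives a barrier that comes to 19.5 kcal/mol in electronic energy above the complex of the two partners at B3LYP-D3(BJ)/def2-SVP in the gas phase. Beside it stands a barrier that comes to 22.5 kcal/mol in electronic energy above the complex of the two partners at ωB97M-V/def2-TZVP//B3LYP-D3(BJ)/def2-SVP in the gas phase. And how far have the bond changes come there? Judged by how far the bond changes have come at the transition state, 23% on average (under 40% early, over 60% late), the transition state is early; the per cent of the stretch says where it lies on the way, which is another measure. The path has a single stage.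

Now go beyond the saddle point and read N9-C2 and N1-C3 again. 73% of the way along the stretch of the path in which the bonds change, the electronic energy at B3LYP-D3(BJ)/def2-SVP in the gas phase lies 11.3 kcal/mol below the complex of the two partners; N9-C2 measures 1.66 Å (bond order 0.90), N1-C3 measures 1.74 Å (0.88). From the point at 73% of that stretch the energy has 58.0 kcal/mol yet to fall to the minimum at the product end of the path. The step as drawn has a -69.3 kcal/mol reaction energy in electronic energy between the minima at the two ends of the path at B3LYP-D3(BJ)/def2-SVP in the gas phase.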